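`C[S:8][O:4][C:2]1([C:7]#[C:3]C(F)F)CCC1`

A: On the left, C2 sits in a cyclobutane ring and carries O4 and the alkyne carbon C7. O4 is bonded to S8, which bears a methyl group, and the far alkyne carbon C3 bears a difluoromethyl group. The step as drawn: `C[S:8][O:4][C:2]1([C:7]#[C:3]C(F)F)CCC1>>C[S@:8](=[O:4])[C:3](C(F)F)=[C:7]=[C:2]1CCC1`.

B: What kind of step is that?

A: As drawn, from left to right, this step is a [2,3]-sigmatropic rearrangement of a propargylic sulfenate to an allenyl sulfoxide.

B: Which bonds does the drawing change?

A: C3-S8 forms and C2-O4 breaks. C7-C2 rises to a double bond, and so does O4-S8. C3-C7 is triple on the left and double on the right. At the transition state the reacting atoms form a ring of five atoms.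

B: What would one expect from those groups, with no calculation at hand?

A: The forecaster reasoned that the tertiary ring carbon C2 would make the departing carbon-oxygen bond weak. It reasoned that the difluoromethyl group on C3 would slightly help sulfur arrive there. It expected a barrier below what a bond-breaking step without concerted bond formation would need. The forecaster argued that a sulfur-oxygen double bond and a conjugated allene should repay a weak sulfur-oxygen single bond and an alkyne. It expected the exocyclic double bond on the cyclobutane ring to trim the energy released, and it still expected a downhill reaction.

B: How high is the climb, then?

A: Unless something else is named, barriers are counted from the reactant at its lowest located minimum and given in electronic energy, in the gas phase, at ωB97M-V/def2-TZVP//B3LYP-D3(BJ)/def2-SVP. The calculation yields a barrier that comes to 15.2 kcal/mol above the reactant at its lowest located minimum, in electronic energy at ωB97M-V/def2-TZVP//B3LYP-D3(BJ)/def2-SVP in the gas phase. The blind forecast of 18.0 kcal/mol for the barrier in electronic energy above the reactant at its lowest located minimum at ωB97M-V/def2-TZVP//B3LYP-D3(BJ)/def2-SVP in the gas phase lies 2.8 kcal/mol over the calculated value.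

B: And if the count starts at the end of the path itself?

A: That start gives a barrier that comes to 15.1 kcal/mol above the minimum at the reactant end of the path, in electronic energy at ωB97M-V/def2-TZVP//B3LYP-D3(BJ)/def2-SVP in the gas phase.

B: What do other levels make of the same geometries?

A: With the saddle point and the minima on both sides kept as optimised at B3LYP-D3(BJ)/def2-SVP, the barrier in electronic energy above the reactant at its lowest located minimum in the gas phase comes to 17.9 kcal/mol at B3LYP-D3(BJ)/def2-SVP, 16.2 kcal/mol at PBE0-D3(BJ)/def2-SVP, 21.5 kcal/mol at ωB97X-D/def2-SVP and 15.2 kcal/mol at ωB97M-V/def2-TZVP.

B: Set against the level of the geometry?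

A: With B3LYP-D3(BJ)/def2-SVP as the reference, PBE0-D3(BJ)/def2-SVP//B3LYP-D3(BJ)/def2-SVP gives a barrier, counted from the reactant at its lowest located minimum, that is 1.7 kcal/mol lower, in electronic energy in the gas phase.

B: And the other shift?

A: With B3LYP-D3(BJ)/def2-SVP as the reference, ωB97X-D/def2-SVP//B3LYP-D3(BJ)/def2-SVP gives a barrier, counted from the reactant at its lowest located minimum, that is 3.6 kcal/mol higher, in electronic energy in the gas phase.

B: What happens once a continuum surrounds the molecule?

A: At B3LYP-D3(BJ)/def2-SVP, in electronic energy, a conductor-like polarizable continuum model of acetonitrile in place of the gas phase moves the barrier, counted from the reactant at its lowest located minimum, by 0.6 kcal/mol: the two values count as about the same. With the other model of that solvent, at B3LYP-D3(BJ)/def2-SVP, in electronic energy, the SMD (solvation model based on density) continuum model of acetonitrile in place of the gas phase moves the barrier, counted from the reactant at its lowest located minimum, by 0.7 kcal/mol: the two values count as about the same.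

B: And the second solvent?

A: At B3LYP-D3(BJ)/def2-SVP, in electronic energy, a conductor-like polarizable continuum model of toluene in place of the gas phase moves the barrier, counted from the reactant at its lowest located minimum, by 0.3 kcal/mol: the two values count as about the same. With its other model, at B3LYP-D3(BJ)/def2-SVP, in electronic energy, the SMD (solvation model based on density) continuum model of toluene in place of the gas phase moves the barrier, counted from the reactant at its lowest located minimum, by 0.3 kcal/mol: the two values count as about the same.

B: Where does the step lead?

A: The step has a 6.2 kcal/mol reaction energy between the minima at the two ends of the path, in electronic energy at B3LYP-D3(BJ)/def2-SVP in the gas phase. It also has a -1.6 kcal/mol reaction energy between the minima at the two ends of the path, in electronic energy at ωB97M-V/def2-TZVP//B3LYP-D3(BJ)/def2-SVP in the gas phase. Beside these stands a -1.7 kcal/mol reaction energy between the reactant and the product, each at its lowest located minimum, in electronic energy at ωB97M-V/def2-TZVP//B3LYP-D3(BJ)/def2-SVP in the gas phase. For the reaction energy, the blind forecast of -22.0 kcal/mol for the reaction energy in electronic energy between the reactant and the product, each at its lowest located minimum at ωB97M-V/def2-TZVP//B3LYP-D3(BJ)/def2-SVP in the gas phase lies 20.3 kcal/mol under the calculated value.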